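`CC(=O)/[CH:4]=[CH:2]/[CH:6]=[CH2:9].COC(=O)OC[CH:1]=[O:3]`

Let us start with what sits where. C4 carries the acetyl group, and its neighbour C2 continues the chain to C6 and the bare methylene end C9. C1 is the aldehyde carbon, and it bears a methylene group linked through oxygen to the methyl carbonate; O3 is the aldehyde oxygen. We draw the step as `CC(=O)/[CH:4]=[CH:2]/[CH:6]=[CH2:9].COC(=O)OC[CH:1]=[O:3]>>COC(=O)OC[C@H:1]1[CH2:9][CH:6]=[CH:2][C@H:4](C(C)=O)[O:3]1`. As drawn, from left to right, this step is a hetero-Diels-Alder reaction of a diene with a heterodienophile. C9-C1 and C4-O3 are the two new bonds, and the product holds a six-membered ring. C6-C2 rises to a double bond, while C9-C6, C2-C4 and C1-O3 each drop to a single bond.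

How high should the climb be? The forecaster reasoned that the acetyl group pulled density out of the diene. It reasoned that the aldehyde carbonyl was electron-poor too, deactivated further by the carbonate-bearing carbon. The forecaster concluded that neither partner complemented the other. The lowering that a donor diene or a Lewis acid would bring should be absent, and the barrier should stay on the costly side. And where should the step end? The forecaster expected a clearly downhill step, since two pi bonds should give way to two sigma bonds. It reasoned that the energy released should fall short of an all-carbon case, since the ring should lose the conjugation of the dienone.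

Time to fix a convention: the level is ωB97M-V/def2-TZVP//B3LYP-D3(BJ)/def2-SVP in the gas phase, the energies are given in electronic energy and a barrier is counted from the separated molecules, unless something else is named. The path computed for this step runs through the exo saddle point. The calculation gives a 24.5 kcal/mol barrier at ωB97M-V/def2-TZVP//B3LYP-D3(BJ)/def2-SVP in the gas phase, in electronic energy, above the separated molecules. The blind forecast of 28.0 kcal/mol for the barrier in electronic energy above the separated molecules at ωB97M-V/def2-TZVP//B3LYP-D3(BJ)/def2-SVP in the gas phase turned out 3.5 kcal/mol too high.

From where do we count? Moving the zero, we write a 29.7 kcal/mol barrier at ωB97M-V/def2-TZVP//B3LYP-D3(BJ)/def2-SVP in the gas phase, in electronic energy, above the complex of the two partners. Counted from the complex of the two partners the barrier in electronic energy at B3LYP-D3(BJ)/def2-SVP in the gas phase is 8.7 kcal/mol higher than counted from the separated molecules. The depth of the complex is no sharp number here: in a double-zeta basis close partners borrow each other's basis functions, and that lowers both the complex and the transition state by a few kcal/mol against the separated molecules.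

Now we hold the geometries fixed and vary the method. With the saddle point and the minima on both sides kept as optimised at B3LYP-D3(BJ)/def2-SVP, the barrier in electronic energy above the separated molecules in the gas phase comes to 17.0 kcal/mol at B3LYP-D3(BJ)/def2-SVP, 23.5 kcal/mol at B3LYP-D3(BJ)/def2-TZVP, 15.5 kcal/mol at PBE0-D3(BJ)/def2-SVP, 26.5 kcal/mol at ωB97X-D/def2-TZVP and 24.5 kcal/mol at ωB97M-V/def2-TZVP. We take the shifts against the geometry's own method one by one. To begin, in electronic energy in the gas phase, the change from B3LYP-D3(BJ)/def2-SVP to B3LYP-D3(BJ)/def2-TZVP//B3LYP-D3(BJ)/def2-SVP raises the barrier, counted from the separated molecules, by 6.5 kcal/mol. Next on the board, in electronic energy in the gas phase, the change from B3LYP-D3(BJ)/def2-SVP to PBE0-D3(BJ)/def2-SVP//B3LYP-D3(BJ)/def2-SVP lowers the barrier, counted from the separated molecules, by 1.5 kcal/mol. Third, in electronic energy in the gas phase, the change from B3LYP-D3(BJ)/def2-SVP to ωB97X-D/def2-TZVP//B3LYP-D3(BJ)/def2-SVP raises the barrier, counted from the separated molecules, by 9.5 kcal/mol.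

Where does the step lead? The path ends with a -22.0 kcal/mol reaction energy at ωB97M-V/def2-TZVP//B3LYP-D3(BJ)/def2-SVP in the gas phase, in electronic energy, between the minima at the two ends of the path. We also note a -17.8 kcal/mol reaction energy at B3LYP-D3(BJ)/def2-SVP in the gas phase, in electronic energy, between the minima at the two ends of the path. We write down a -27.2 kcal/mol reaction energy at ωB97M-V/def2-TZVP//B3LYP-D3(BJ)/def2-SVP in the gas phase, in electronic energy, between the separate, relaxed molecules of the two sides. The blind forecast of -18.0 kcal/mol for the reaction energy in electronic energy between the separate, relaxed molecules of the two sides at ωB97M-V/def2-TZVP//B3LYP-D3(BJ)/def2-SVP in the gas phase turned out 9.2 kcal/mol too high.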